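For the step `CC(=O)[CH:5]=[N+:2]=[N-:9].COC(=O)C[C:1](C)=[CH2:3]>>COC(=O)C[C@@:1]1(C)[C@@H:5](C(C)=O)[N:2]=[N:9][CH2:3]1`, how high is the barrier, how long are the two forming bonds at the transition state, and where on the path does that transition state stand?

The forecaster could see the two structures and the bonds that change, and it could see no number of the calculation. The step drawn here, read from left to right, is a 1,3-dipolar cycloaddition of a diazo compound to an alkene. Partner A is `CC(=O)[CH:5]=[N+:2]=[N-:9]`, which bears N2, C5 and N9, and partner B is `[CH2:3]=[C:1](C)CC(=O)OC`, which bears C1 and C3. In the drawing, C5 carries a hydrogen and the acetyl group, and it is joined to the chain N2 and N9. C1 carries a methyl group and the methylene that leads to the ester group, and C3 is the terminal methylene of the double bond. C5-C1 forms and N9-C3 forms. C5-N2 drops to a single bond, and C1-C3 drops to a single bond. The product is a five-membered ring that holds C1, C5, N2, N9 and C3.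

The forecaster reasoned that the acetyl group on C5 would pull electron density out of the dipole and make it a slower dipole. The forecaster thought that the ester group would act only inductively from its place one carbon away from the double bond. It concluded that neither partner would be strongly matched to the other. The forecaster reasoned that building a quaternary centre at C1 would make the approach on that side harder. All of this should push the barrier up.

For the lengths, the forecaster expected the diazo carbon to be the more nucleophilic end and to lead in the normal case. It reasoned that the new quaternary centre at C1 would push the C5-C1 contact out. It expected N9 to come closer to the open methylene end C3, so that the two forming bonds would have similar lengths and the nitrogen-carbon contact would be the shorter one. The forecaster reasoned that the ring would not yet have puckered at the saddle point. It concluded that the transition state would be central on the path.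

Now the calculation. The reacting atoms of its transition state form a ring of five atoms, and the form is s-trans, with the oxygen of the carbonyl group on C5 on the side of its bond to C5 away from the double bond C5-N2. The optimised structure has C5-C1 at 2.27 Å at the transition state; the forecast of 2.30 Å for C5-C1 is 0.03 Å longer than the calculated value and counts as a hit. The second new contact stands at N9-C3 at 2.14 Å. The forecast of 2.25 Å for N9-C3 is 0.11 Å longer than the calculated value and counts as a hit. The finished ring has C5-C1 at 1.56 Å at the product end of the path and N9-C3 at 1.47 Å.

How far have the bonds come at the saddle point? The bond orders are of Wiberg's kind, in the IAO basis and the charges are IAO charges, at B3LYP-D3(BJ)/def2-SVP. The new bonds show a bond order of 0.34 for C5-C1 at the transition state and a bond order of 0.38 for N9-C3. Beside them stand a bond order of 1.21 for C5-N2, a bond order of 1.50 for C1-C3 and a bond order of 2.26 for N2-N9. C5-C1 has made 36% of its change in bond order, and N9-C3 has made 38% of its change in bond order. On average the two forming bonds stand at 37% of their change in bond order. N9-C3 and C5-C1 are about equally far along at the transition state, with a synchronicity of 0.97 at the transition state. The path runs in one stage. On the place of the saddle point along the path, the blind forecast that the transition state would be central does not hold: the saddle point is early.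

The height comes next. Energies are given in free energy (low modes after Grimme, 1 M) at ωB97M-V/def2-TZVP//B3LYP-D3(BJ)/def2-SVP in the gas phase and a barrier is counted from the complex of the two partners, unless something else is named. Between the frontier orbitals of the two partners, the gap from the HOMO of partner B to the LUMO of partner A at B3LYP-D3(BJ)/def2-SVP, 4.7 eV, is smaller than the gap from the HOMO of partner A to the LUMO of partner B at B3LYP-D3(BJ)/def2-SVP, 7.0 eV. The cost of the approach divides by partner: the electronic distortion energy of partner A at B3LYP-D3(BJ)/def2-SVP in the gas phase, 27.3 kcal/mol, is larger than that of partner B, 12.9 kcal/mol. For the balance at the saddle point, the 27.3 kcal/mol of electronic energy to distort partner A, the 12.9 kcal/mol of electronic energy to distort partner B and the electronic interaction energy of -25.9 kcal/mol between them add up to the barrier of 14.3 kcal/mol in electronic energy above the separated molecules at B3LYP-D3(BJ)/def2-SVP in the gas phase. Across the whole step there is a -19.8 kcal/mol reaction energy at ωB97M-V/def2-TZVP//B3LYP-D3(BJ)/def2-SVP in the gas phase, in free energy (low modes after Grimme, 1 M), between the minima at the two ends of the path. The step itself faces a 28.4 kcal/mol barrier at ωB97M-V/def2-TZVP//B3LYP-D3(BJ)/def2-SVP in the gas phase, in free energy (low modes after Grimme, 1 M), above the complex of the two partners. The blind forecast of 25.0 kcal/mol for the barrier in free energy (low modes after Grimme, 1 M) above the complex of the two partners at ωB97M-V/def2-TZVP//B3LYP-D3(BJ)/def2-SVP in the gas phase lies 3.4 kcal/mol under the calculated value.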